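At what distance between its two methylene ends does this chain pass its saddle point, and how high does that saddle point stand?

The reaction as drawn is `C[C:1](=[CH2:5])[CH-:4][N+:7](C1CCC1)=[CH2:2]>>C[C:1]1=[CH:4][N:7](C2CCC2)[CH2:2][CH2:5]1`.

The step drawn here, read from left to right, is a 1,5-electrocyclisation of a C-vinyl azomethine ylide.

Start at the left. C5 is a methylene end, doubly bonded to C1, and C1 also carries a methyl group and is joined to C4. C4 bears the formal negative charge and is joined to N7, which bears the formal positive charge and a cyclobutyl group. N7 is doubly bonded to the second methylene end, C2.

On the right stands a five-membered ring. C2-C5 forms. C4-C1 rises to a double bond. N7-C2 drops to a single bond, and C1-C5 drops to a single bond. Three questions are open: how close must C2 and C5 come, which of the two ends changes in charge on the way, and what does the passage cost?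

The optimised saddle point has C2-C5 measuring 2.48 Å at the transition state, against C2-C5 measuring 1.54 Å at the product end of the path.

How far has that bond come? By bond order is meant the Wiberg bond order in the IAO basis, by charge the IAO charge, at B3LYP-D3(BJ)/def2-SVP. The calculation has C2-C5 with a bond order of 0.43 at the transition state. C2-C5 has made 32% of its change in bond order. The other three bonds in play stand at C4-C1 with a bond order of 1.46, N7-C2 with a bond order of 1.29 and C1-C5 with a bond order of 1.43.

Which end changes in charge? The end on nitrogen has a charge of -0.35 e on C2 at the reactant end of the path and a charge of -0.27 e on C2 at the transition state. The end on C1 has a charge of -0.37 e on C5 at the reactant end of the path and a charge of -0.36 e on C5 at the transition state.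

Where on the path does this structure stand? The saddle point is early, and the path runs in one stage.

What remains is the height. Barriers are counted from the reactant at its lowest located minimum; unless something else is named they are given in free energy (low modes after Grimme, 1 atm), in the gas phase, at ωB97M-V/def2-TZVP//B3LYP-D3(BJ)/def2-SVP. The climb comes out as a barrier of 10.2 kcal/mol at ωB97M-V/def2-TZVP//B3LYP-D3(BJ)/def2-SVP in the gas phase, in free energy (low modes after Grimme, 1 atm), above the reactant at its lowest located minimum.

Where does the step end? It ends at `CC1=CN(C2CCC2)CC1`, with a -42.4 kcal/mol reaction energy at ωB97M-V/def2-TZVP//B3LYP-D3(BJ)/def2-SVP in the gas phase, in free energy (low modes after Grimme, 1 atm), between the reactant and the product, each at its lowest located minimum.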